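Two reactions to keep straight: `C/[N+:9]([CH2-:3])=[CH:6]/[C:4](C)=O.CS[C:2]#[CH:7]>>CS[C:2]1=[CH:7][C@@H:6]([C:4](C)=O)[N:9](C)[CH2:3]1` and `C/[N+:9]([CH2-:3])=[CH:6]/c1ccc(F)cc1.CS[C:2]#[CH:7]>>CS[C:2]1=[CH:7][C@@H:6](c2ccc(F)cc2)[N:9](C)[CH2:3]1`. Taken from left to right as drawn, the one reaction is a 1,3-dipolar cycloaddition of an azomethine ylide to an alkyne and so is the other.

Same in both: the alkyne, with its methylthio group on C2 and its hydrogen on C7, and the ylide chain C3, N9, C6, with a methyl group on N9. The left-hand side of each reaction is two separate molecules, that alkyne and the ylide. In the ylide, C3 is a methylene end with a formal negative charge and N9 carries a formal positive charge. The right-hand side of each is one neutral molecule with a ring of five atoms: C2, C7, C6, N9, C3. New on the right-hand side, for both members: C6-C7 and C3-C2, so two bonds form. No pair of atoms loses its bond outright. C7-C2 is triple on the left-hand side and double on the right-hand side. C6-N9 drops to a single bond. The one change from member to member is the group on C6. The acetyl member has an acetyl group there, joined through its carbonyl carbon C4. The 4-fluorophenyl member has a 4-fluorophenyl group, joined through a ring carbon, with the fluorine at the ring position opposite that carbon. On the left-hand side the group sits on the ylide carbon at the end of the chain away from C3; on the right-hand side it sits on the ring carbon between N9 and C7. Either way it sits directly on an atom whose bonds change.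

For both members the reaction energy is taken between the separate, relaxed molecules of the two sides, right-hand side less left-hand side; reactants and products keep their gas-phase structures, and the solvent model is applied to these in a single-point calculation; two reaction energies within 1.0 kcal/mol of each other are too close to call; otherwise the more negative one is named as the lower; the level B3LYP-D3(BJ)/def2-SVP and electronic energy are common to the four reaction energies. The reaction energies in the gas phase are -71.3 kcal/mol (the acetyl member) and -84.5 kcal/mol (the 4-fluorophenyl member), so that the 4-fluorophenyl member lies 13.2 kcal/mol lower. For the reaction energy in a conductor-like polarizable continuum model of toluene the calculation returns -68.3 kcal/mol for the acetyl member and -82.1 kcal/mol for the 4-fluorophenyl member; the 4-fluorophenyl member's reaction energy is the lower of the two, by 13.8 kcal/mol. Run the 4-fluorophenyl member's reaction forwards and the acetyl member's backwards, on paper: the energy of that exchange is the 4-fluorophenyl member's reaction energy less the acetyl member's. On going from the gas phase to the conductor-like model of toluene the reaction energy of the acetyl member shifts by +3.0 kcal/mol, the one of the 4-fluorophenyl member by +2.4 kcal/mol; the difference reads -13.2 kcal/mol in the gas phase and -13.8 kcal/mol in the conductor-like model of toluene and so changes by 0.6 kcal/mol. For 545 pairs from 374 reactions of the class, this change of medium shifts a reaction energy by 2.3 kcal/mol and the difference within a pair by 0.4 kcal/mol, median sizes; in eight pairs out of ten the difference changes by at most 0.8 kcal/mol; for the 468 pairs that can be ranked in the gas phase, the ranking in the conductor-like model of toluene is the same in 462, reversed in none and too close to call in 6; that count includes this pair. Given a further pair from this class, take the difference in the conductor-like model of toluene to be its value in the gas phase: within 0.8 kcal/mol of that value eight times out of ten; in 462 of the 468 ranked pairs the lower member stays the same; one reaction energy alone shifts by 2.3 kcal/mol in the median, at least double the 0.4 kcal/mol of a difference; whether the continuum model is right in itself, these counts do not say. Carried over unchanged, this pair's difference would be off by 0.6 kcal/mol, within the 0.8 kcal/mol allowed; and the 4-fluorophenyl member keeps the lower reaction energy from the gas phase to the conductor-like model of toluene.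

How often such an estimate holds was counted on some computed cases of the class; for further cases it may hold less often.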